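Let us put the step on the board: `CC(=O)[N-:2][N+:4](C)=[CH2:1].C[C:8]#[C:5]c1ccoc1>>CC(=O)[N:2]1[N:4](C)[CH2:1][C:5](c2ccoc2)=[C:8]1C`. We read the left side atom by atom. N2 carries the acetyl group and a formal negative charge. Its neighbour N4 carries a methyl group and a formal positive charge, and N4 is double-bonded to C1, a methylene end. In the second molecule, C5 and C8 are the two carbons of the triple bond: C5 bears a furan ring, and C8 bears a methyl group. On the right, C1-C5 forms and N2-C8 forms. C1-N4 drops to a single bond, and C5-C8 is drawn double. The two molecules have become one, and its new ring has five members. As drawn, from left to right, this step is a 1,3-dipolar cycloaddition of an azomethine imine to an alkyne.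

So what do we ask of this step? How high does the saddle point between the two molecules stand, and what exactly do we mean when we write down "the barrier"? Is it one number, or a family of numbers for one and the same structure? Which kinds of energy shift it, and in which direction? Let us fix our convention and then walk through the kinds of energy one at a time.

The setting, unless another is named: electronic energy, ωB97M-V/def2-TZVP//B3LYP-D3(BJ)/def2-SVP, the gas phase, with a barrier measured from the separated molecules. The calculation gives the step a barrier of 15.3 kcal/mol above the separated molecules, in electronic energy at ωB97M-V/def2-TZVP//B3LYP-D3(BJ)/def2-SVP in the gas phase. Zero-point energy is our next entry, and beside the bare value we write a barrier of 16.5 kcal/mol above the separated molecules, in electronic energy with zero-point energy at ωB97M-V/def2-TZVP//B3LYP-D3(BJ)/def2-SVP in the gas phase.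

Enthalpy is next on our list. The enthalpy of activation is the difference in enthalpy between the saddle point and the separated molecules at a given temperature and pressure. For this saddle point we note a barrier of 16.0 kcal/mol above the separated molecules, in enthalpy at ωB97M-V/def2-TZVP//B3LYP-D3(BJ)/def2-SVP in the gas phase.

Now for free energy, where we write a barrier of 30.9 kcal/mol above the separated molecules, in free energy (harmonic, 1 atm) at ωB97M-V/def2-TZVP//B3LYP-D3(BJ)/def2-SVP in the gas phase. The barrier, counted from the separated molecules, rises by 15.6 kcal/mol when free energy (harmonic, 1 atm) takes the place of electronic energy at B3LYP-D3(BJ)/def2-SVP in the gas phase. What does the treatment of the low modes do? The board now carries a barrier of 30.9 kcal/mol above the separated molecules, in free energy (low modes after Grimme, 1 atm) at ωB97M-V/def2-TZVP//B3LYP-D3(BJ)/def2-SVP in the gas phase. And what does the standard state do? With the other standard state, we write a barrier of 29.0 kcal/mol above the separated molecules, in free energy (harmonic, 1 M) at ωB97M-V/def2-TZVP//B3LYP-D3(BJ)/def2-SVP in the gas phase. The low modes give this saddle point a barrier of 29.0 kcal/mol above the separated molecules, in free energy (low modes after Grimme, 1 M) at ωB97M-V/def2-TZVP//B3LYP-D3(BJ)/def2-SVP in the gas phase.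

Where does the step lead? The path brings a reaction energy that comes to -53.3 kcal/mol between the minima at the two ends of the path, in electronic energy at B3LYP-D3(BJ)/def2-SVP in the gas phase. The step shows a reaction energy that comes to -54.4 kcal/mol between the minima at the two ends of the path, in electronic energy at ωB97M-V/def2-TZVP//B3LYP-D3(BJ)/def2-SVP in the gas phase.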